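What could the forecaster see, and what was hidden from it? It saw the drawn structures, the list of bonds that change, the method and the medium. It saw no energy, no length and no bond order. The starting molecule is `O=C1O[CH2:3][C@@H:2]1[OH:6]`, a lactone with a ring of four atoms. C2 carries the hydroxyl oxygen O6 and the hydrogen H2, and its neighbour in the ring is the methylene carbon C3. The species on the other side is `[O-]C(O[CH3:3])=[C+:2][OH:6]`. Reading one drawing against the other, C2-C3 breaks, so the ring opens. C2-H2 breaks and C3-H2 forms, so the hydrogen moves to the neighbouring carbon, which ends as a methyl group on the former ring oxygen. As drawn, C2 bears a positive formal charge and the former carbonyl oxygen a negative one.

From this the forecaster reasoned that a carbon-carbon bond and a carbon-hydrogen bond would have to be given up in one motion. It reasoned that separated charges would arise with no surroundings to steady them. The barrier was therefore expected to be very large. The forecaster judged that the opened species should lie at high energy, and it concluded that the transition state should look like that species. The forecaster pictured C2-C3 stretched well past a normal single bond. It thought that H2 would already sit closer to C3, so that C2-H2 should be clearly elongated.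

What has to be known to begin with? The geometry, starting with the ring bond. The optimised structures have C2-C3 measuring 1.53 Å at the reactant end of the path and C2-C3 measuring 2.17 Å at the transition state. On this distance, the forecast of 2.15 Å for C2-C3 was 0.02 Å too short, which counts as a hit.

Where is the hydrogen at that moment? It starts with C2-H2 measuring 1.11 Å at the reactant end of the path, and the saddle point shows C2-H2 measuring 1.26 Å at the transition state. The forecast of 1.45 Å for C2-H2 was 0.19 Å too long. Which carbon holds it closer is answered by setting the two distances side by side: C2-H2 at the transition state, 1.26 Å, is shorter than C3-H2, 1.38 Å. The guess that H2 would already sit closer to C3 therefore does not hold. Three of the named atoms, C2, C3 and H2, form a ring at this point.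

Lengths tell where the atoms are; how far has the bonding itself changed? A definition is needed for that: by bond order is meant the Wiberg bond order in the IAO basis, by charge the IAO charge, at B3LYP-D3(BJ)/def2-SVP. In these terms C2-C3 has made 60% of its change in bond order at the transition state. For the two bonds to hydrogen, C2-H2 has made 41% of its change in bond order and C3-H2 has made 40% of its change in bond order. The bond to the hydroxyl oxygen, though drawn single on both sides, also takes part through a shift in its computed order, with a bond order of 1.24 for O6-C2. Over the set, the three forming and breaking bonds have made 47% of their change in bond order on average, and the computed measure of evenness is a synchronicity of 0.86 at the transition state. As to the course of the path, the path runs in one stage. Regarding the place of the saddle point along it, the blind forecast that the transition state would be late does not hold: the saddle point is central.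

How high is the climb, and counted from where? The convention comes before the number: barriers are counted from the minimum at the reactant end of the path; unless something else is named they are given in electronic energy, in the gas phase, at ωB97M-V/def2-TZVP//B3LYP-D3(BJ)/def2-SVP. The calculation finds a reaction energy of 49.8 kcal/mol in electronic energy between the minima at the two ends of the path at ωB97M-V/def2-TZVP//B3LYP-D3(BJ)/def2-SVP in the gas phase. For the step itself it gives a barrier in electronic energy above the minimum at the reactant end of the path at ωB97M-V/def2-TZVP//B3LYP-D3(BJ)/def2-SVP in the gas phase that comes to 69.9 kcal/mol. Against that value, the blind forecast of 78.0 kcal/mol for the barrier in electronic energy above the minimum at the reactant end of the path at ωB97M-V/def2-TZVP//B3LYP-D3(BJ)/def2-SVP in the gas phase was 8.1 kcal/mol too high.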